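When this molecule rearranges, which bond moves first: the one that must break or the one that must form? Start with the step as drawn: `C[C:2](C)([C:7]#[CH:1])[O:4][S@@:8](=O)c1cc(F)cc(F)c1>>C[C:2](C)=[C:7]=[CH:1][S:8](=O)(c1cc(F)cc(F)c1)=[O:4]`.

The step drawn here, read from left to right, is a [2,3] rearrangement of a propargyl sulfinate to an allenyl sulfone.

What can be read from the drawing? C1 is the terminal alkyne carbon, triple-bonded to C7. C7 is joined to C2, which carries two methyl groups and O4. O4 is joined to S8, which carries a second oxygen and a difluorophenyl ring. C1-S8 forms and C2-O4 breaks. In the product, C7-C2 and O4-S8 are drawn double, and C1-C7 is drawn double where the reactant has a triple bond. The drawing leaves the sequence open. Is there an intermediate between the two ends, and which bond has moved at the top of the path?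

Geometry comes first. The reacting atoms at the transition state form a ring of five atoms. The saddle point shows lengths of 2.40 Å for C1-S8 and 1.95 Å for C2-O4 at the transition state. For scale, the path starts with C2-O4 measuring 1.45 Å at the reactant end of the path and ends with C1-S8 measuring 1.80 Å at the product end of the path.

Lengths alone leave the progress of each bond unmeasured, and that needs a definition: the charges are IAO charges and the bond orders are of Wiberg's kind, in the IAO basis, at B3LYP-D3(BJ)/def2-SVP. How far has each bond come? C1-S8 has covered 34% of the way to its product bond order at the transition state, and C2-O4 has covered 55% of the way to its product bond order. At the transition state, C1-S8 is less advanced than C2-O4.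

Where on the path does this point stand? The saddle point is central. The opening question now has its answer: along the path the bonds change in one stage, and along the path C2-O4 changes before C1-S8.

Does C2 take up positive charge as its oxygen departs? The calculation has C2 with a charge of 0.23 e at the reactant end of the path and C2 with a charge of 0.21 e at the transition state. And the oxygen that moves? It appears as O4 with a charge of -0.57 e at the reactant end of the path and O4 with a charge of -0.74 e at the transition state.

Only now comes the cost. Here the level is ωB97M-V/def2-TZVP//B3LYP-D3(BJ)/def2-SVP in the gas phase, energies are told in electronic energy and a barrier is measured from the reactant at its lowest located minimum, save where something else is named. How much does the figure depend on the functional? Level after level on the same structures (the saddle point and the minima on both sides, from B3LYP-D3(BJ)/def2-SVP), the barrier in electronic energy above the reactant at its lowest located minimum in the gas phase reads 29.9 kcal/mol at B3LYP-D3(BJ)/def2-SVP, 28.7 kcal/mol at B3LYP/6-31G(d), 32.2 kcal/mol at M06-2X/def2-TZVP, 29.1 kcal/mol at ωB97X-D/def2-TZVP and 30.5 kcal/mol at ωB97M-V/def2-TZVP.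

Where does the step end? The calculation closes the path with a reaction energy of -12.7 kcal/mol in electronic energy between the reactant and the product, each at its lowest located minimum at ωB97M-V/def2-TZVP//B3LYP-D3(BJ)/def2-SVP in the gas phase.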